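`C[SiH:8](C)[CH2:7]/[CH:6]=[CH:5]/c1ccc(Br)cc1>>C[SiH:8](C)[C@@H:5](c1ccc(Br)cc1)[CH:6]=[CH2:7]`

`CC(C)(C)/[CH:5]=[CH:6]/[CH2:7][SiH:8](C)C>>CC(C)(C)[C@H:5]([SiH:8](C)C)[CH:6]=[CH2:7]`

The two reactions shown share their class: either one, taken from left to right as drawn, is a 1,3-silyl shift of an allylsilane.

Same in both: the three-carbon chain C5, C6, C7 and the silicon Si8, which carries two methyl groups and a hydrogen. On the left-hand side, for the 4-bromophenyl member and the tert-butyl member alike, stands an allylsilane: Si8 sits on the methylene carbon C7, and C5 and C6 share the double bond. On the right-hand side stands an isomer with silicon on C5 and a chain that ends in a terminal vinyl group. Bond changes, told once for both members: Si8-C5 forms, Si8-C7 breaks, C6-C5 drops to a single bond, C7-C6 rises to a double bond. C5 becomes a stereocentre, drawn with one configuration in each product. The one group that differs is the group on C5: a benzene ring with a bromine para to C5 in the 4-bromophenyl member, a quaternary carbon with three methyl groups in the tert-butyl member. That group sits directly on C5 on both sides, so it stands on an atom whose bonds change. On the left, C5 has no bond to Si8; on the right, C5 holds Si8 as well as the group. The bromine stands further off, at the far end of the ring.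

What is compared throughout is the electronic reaction energy in the gas phase; a difference of 1.0 kcal/mol or less is too close to call; above that, the lower reaction energy is the more negative or less positive one; for both members the reaction energy is taken between the reactant and the product, each at its lowest located minimum, right-hand side less left-hand side; the four numbers rest on the structures optimised at B3LYP-D3(BJ)/def2-SVP.

The 4-bromophenyl member's reaction energy at B3LYP-D3(BJ)/def2-SVP amounts to 5.5 kcal/mol, the tert-butyl member's to 4.2 kcal/mol: the tert-butyl member is lower in reaction energy by 1.3 kcal/mol.

At ωB97M-V/def2-TZVP the reaction energy of the 4-bromophenyl member is 3.7 kcal/mol and that of the tert-butyl member 4.0 kcal/mol, 0.3 kcal/mol from each other: no lower member is named.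

The difference, the tert-butyl member's reaction energy less the 4-bromophenyl member's, is what a formal exchange would cost or give: the tert-butyl member's reaction forwards together with the 4-bromophenyl member's backwards.

Between B3LYP-D3(BJ)/def2-SVP and ωB97M-V/def2-TZVP the shifts in reaction energy are -1.8 kcal/mol for the 4-bromophenyl member, -0.2 kcal/mol for the tert-butyl member; with its sign, the difference is -1.3 kcal/mol before and +0.3 kcal/mol after the change, 1.6 kcal/mol apart.

The count for this class covers 245 pairs built from 186 reactions: the median sizes are 0.8 kcal/mol for the shift of a reaction energy and 0.6 kcal/mol for the change of a difference; in eight pairs out of ten the change stays at 1.6 kcal/mol or less; 137 pairs can be ranked at B3LYP-D3(BJ)/def2-SVP, and at ωB97M-V/def2-TZVP the ranking is unchanged in 94, reversed in none and lost, as too close, in 43; that count includes this pair.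

For one more pair from the class, carry the difference at B3LYP-D3(BJ)/def2-SVP over unchanged; eight times out of ten the difference at ωB97M-V/def2-TZVP lies within 1.6 kcal/mol of that; the lower member stays the lower in 94 of 137 pairs that can be ranked; the 0.6 kcal/mol of a difference compares with 0.8 kcal/mol for a reaction energy on its own: larger, though not double; the accuracy of either level is not what these counts test.

Held against that rule, this pair's difference changes by 1.6 kcal/mol, within the rule's 1.6 kcal/mol; the tert-butyl member lies lower at B3LYP-D3(BJ)/def2-SVP, while at ωB97M-V/def2-TZVP no lower member can be named.

How often such an estimate holds was counted on some computed cases of the class; for further cases it may hold less often.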